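We start at the whiteboard with the frontier orbitals of the two molecules in front of us, and partner A is `[CH:9]#[C:4]COC(C)C`, which bears C4 and C9, and partner B is `[BH:3]1OCCO1`, which bears B3 and H3. On the left of the board we write the HOMO of partner A at -7.2 eV at B3LYP-D3(BJ)/def2-SVP and the LUMO of partner A at 0.6 eV at B3LYP-D3(BJ)/def2-SVP. On the right we write the HOMO of partner B at -7.8 eV at B3LYP-D3(BJ)/def2-SVP and the LUMO of partner B at 0.8 eV at B3LYP-D3(BJ)/def2-SVP. Which occupied orbital lies closer to which empty one? The gap from the HOMO of partner B to the LUMO of partner A at B3LYP-D3(BJ)/def2-SVP, 8.4 eV, is larger than the gap from the HOMO of partner A to the LUMO of partner B at B3LYP-D3(BJ)/def2-SVP, 8.1 eV.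

Now we draw the whole change: `CC(C)OC[C:4]#[CH:9].C1CO[BH:3]O1>>CC(C)OC[C:4](=[CH2:9])[B:3]1OCCO1`. As drawn, from left to right, this step is a hydroboration of an alkyne by a free monomeric borane, boron and hydrogen adding to one side over four centres.

Let us read the drawing slowly. C4 carries the methylene group that leads to the ether oxygen, with the isopropyl group beyond it, and C9 is the terminal carbon with its one hydrogen. The ring of partner B has five members, two of them oxygen. Two bonds form, C4-B3 and C9-H3, and B3-H3 breaks. C4-C9 is drawn triple on the left and double on the right. That leaves us several questions. How long are these bonds at the saddle point? How far has each one come? Which partner gives up electrons, and what does it cost to bend each molecule into shape?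

Bond orders are Wiberg bond orders in the IAO basis and charges are IAO charges, at B3LYP-D3(BJ)/def2-SVP. The saddle point has a single imaginary frequency of 651i cm-1. Its optimised geometry has C4-B3 at 1.75 Å and C9-H3 at 1.66 Å and B3-H3 at 1.28 Å at the transition state. For scale, we mark beside these a B3-H3 distance of 1.20 Å at the reactant end of the path, a C4-B3 distance of 1.55 Å at the product end of the path and a C9-H3 distance of 1.09 Å.

Now the progress of each bond. C4-B3 has made 53% of its change in bond order at the transition state, C9-H3 has made 20% of its change in bond order, and B3-H3 has made 33% of its change in bond order. On average the three forming and breaking bonds stand at 35% of their change in bond order, and the transition state is early. Which of the two new bonds has come further? At the transition state, C4-B3 is further along than C9-H3. The bond order of C4-B3 at the transition state, 0.53, is larger than that of C9-H3, 0.19. As for the shape of the path, the path runs in one stage, with a synchronicity of 0.75 at the transition state.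

Which way does charge travel? Partner A has given up 0.20 e of charge at the transition state, and partner B has taken up 0.20 e of charge at the transition state. We look at the terminal carbon, where the calculation has -0.23 e on C9 at the reactant end of the path and -0.07 e on C9 at the transition state.

Next comes the cost of reaching this geometry. Energies are given in electronic energy at ωB97M-V/def2-TZVP//B3LYP-D3(BJ)/def2-SVP in the gas phase and a barrier is counted from the separated molecules, unless something else is named. For the bending of the two molecules, the electronic distortion energy of partner B at B3LYP-D3(BJ)/def2-SVP in the gas phase, 28.3 kcal/mol, is larger than that of partner A, 7.4 kcal/mol. Setting the contact between them beside that cost, the 7.4 kcal/mol of electronic energy to distort partner A, the 28.3 kcal/mol of electronic energy to distort partner B and the electronic interaction energy of -6.2 kcal/mol between them add up to the barrier of 29.5 kcal/mol in electronic energy above the separated molecules at B3LYP-D3(BJ)/def2-SVP in the gas phase.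

How high is the step on our reference scale? The calculation gives a 32.5 kcal/mol barrier above the separated molecules, in electronic energy at ωB97M-V/def2-TZVP//B3LYP-D3(BJ)/def2-SVP in the gas phase. And where does the step end? We close the board with a reaction energy of -50.0 kcal/mol between the separate, relaxed molecules of the two sides, in electronic energy at ωB97M-V/def2-TZVP//B3LYP-D3(BJ)/def2-SVP in the gas phase.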